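Notes to self on what "the barrier" means for this cycloaddition. The two reactants are `[CH2-:3][N+:9]#[C:2]c1ccc(OC)cc1` and `[CH2:5]=[CH:1]C=O`. In the first, C2 carries the methoxyphenyl ring and is triply bonded to N9, which bears the formal positive charge; the methylene C3 next to N9 bears the formal negative charge. In the second, C1 carries the aldehyde group and C5 is the unsubstituted methylene end. The product `COc1ccc([C:2]2=[N:9][CH2:3][CH2:5][C@@H:1]2C=O)cc1` has a five-membered ring. To get there, C2-C1 forms and C3-C5 forms, C2-N9 drops to a double bond, and C1-C5 drops to a single bond. The saddle point located for this step has the aldehyde carbonyl group s-trans to the reacting C1-C5 double bond.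

Questions before any number. How high is the barrier? Which kind of energy is meant, and from which starting point is it counted?

Convention for everything below: energies are given in electronic energy at ωB97M-V/def2-TZVP//B3LYP-D3(BJ)/def2-SVP in the gas phase, unless something else is named, and a barrier is counted from the separated molecules. In that convention the computed climb is a barrier of -2.3 kcal/mol in electronic energy above the separated molecules at ωB97M-V/def2-TZVP//B3LYP-D3(BJ)/def2-SVP in the gas phase. Keep the sign in mind while reading on.

Now the ladder of energy kinds, same saddle point throughout. With vibrations in their ground state included, the calculation has a barrier of -0.9 kcal/mol in electronic energy with zero-point energy above the separated molecules at ωB97M-V/def2-TZVP//B3LYP-D3(BJ)/def2-SVP in the gas phase. The next rung is a barrier of -1.4 kcal/mol in enthalpy above the separated molecules at ωB97M-V/def2-TZVP//B3LYP-D3(BJ)/def2-SVP in the gas phase. Then comes the free energy, and the result is a barrier of 11.6 kcal/mol in free energy (harmonic, 1 atm) above the separated molecules at ωB97M-V/def2-TZVP//B3LYP-D3(BJ)/def2-SVP in the gas phase. For the size of that step on the geometry level, going from electronic energy to free energy (harmonic, 1 atm) at B3LYP-D3(BJ)/def2-SVP in the gas phase raises the barrier, counted from the separated molecules, by 13.9 kcal/mol.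

What does the treatment of soft vibrations do to this? Reminder on what that treatment is: the entropy of each vibration is interpolated between the harmonic oscillator value and the free rotor value, leaning toward the rotor as the vibration gets softer, while every other thermal term is kept harmonic. Applied to this step it yields a barrier of 12.3 kcal/mol in free energy (low modes after Grimme, 1 atm) above the separated molecules at ωB97M-V/def2-TZVP//B3LYP-D3(BJ)/def2-SVP in the gas phase.

And the standard state? Keeping the harmonic entropies, the number to quote is a barrier of 9.7 kcal/mol in free energy (harmonic, 1 M) above the separated molecules at ωB97M-V/def2-TZVP//B3LYP-D3(BJ)/def2-SVP in the gas phase. With both changes made, I get a barrier of 10.4 kcal/mol in free energy (low modes after Grimme, 1 M) above the separated molecules at ωB97M-V/def2-TZVP//B3LYP-D3(BJ)/def2-SVP in the gas phase.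

Last, the starting point of the count. The two partners form a complex ahead of the saddle point, and that complex is a zero of its own. From there the climb is a barrier of 2.6 kcal/mol in electronic energy above the complex of the two partners at ωB97M-V/def2-TZVP//B3LYP-D3(BJ)/def2-SVP in the gas phase. The free-energy version of the same count is a barrier of 4.8 kcal/mol in free energy (harmonic, 1 M) above the complex of the two partners at ωB97M-V/def2-TZVP//B3LYP-D3(BJ)/def2-SVP in the gas phase. How far apart do the two zeros lie on the geometry level? There, counted from the complex of the two partners the barrier in electronic energy at B3LYP-D3(BJ)/def2-SVP in the gas phase is 8.5 kcal/mol higher than counted from the separated molecules. Keep basis-set superposition in mind: with a double-zeta basis, partners that sit close use each other's basis functions, so the complex and the saddle point both come out a few kcal/mol too low relative to the separated molecules.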